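`C[C@H:2]1[CH:6]=[CH:7][CH2:8][N:4]=[N:9]1>>C/[CH:2]=[CH:6]/[CH:7]=[CH2:8].[N:4]#[N:9]`

`CC(=O)c1ccc([C@@H:2]2[CH:6]=[CH:7][CH2:8][N:4]=[N:9]2)cc1>>CC(=O)c1ccc(/[CH:2]=[CH:6]/[CH:7]=[CH2:8])cc1.[N:4]#[N:9]`

The two reactions drawn here belong to one class: read from left to right, each is a retro-Diels-Alder loss of dinitrogen from a 3,6-dihydropyridazine to a diene.

The methyl member and the 4-acetylphenyl member share one ring and one way of coming apart. The ring has six atoms, four carbons and two nitrogens. In the labels of the drawing it runs C2, C6, C7, C8, N4, N9 and back to C2, with double bonds at C6-C7 and N4-N9. C2 and C8 are the saturated ring carbons, and each is bonded to one ring nitrogen. C8 is a methylene carbon, while C2 bears one hydrogen and one substituent. In both members, C2-N9 and C8-N4 break. C2-C6 rises to a double bond, and C7-C8 rises to a double bond. C6-C7 drops to a single bond, and N4-N9 rises to a triple bond.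

The one group that is changed stands on C2, directly on an atom of a breaking bond. The methyl member has a methyl group there. The 4-acetylphenyl member has a benzene ring bonded to C2 through one ring carbon, with an acetyl group at the ring position opposite that carbon. The products are dinitrogen, made up of N4 and N9, and an open-chain diene running from C2 to C8, with the member's group on C2 at one end of the chain.

At 1.0 kcal/mol or less a gap counts as too close to call; the zero of both barriers is the reactant at its lowest located minimum; the geometries come from B3LYP-D3(BJ)/def2-SVP for both levels; the kind of energy and the medium stay the same throughout: electronic energy, in the gas phase.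

At B3LYP-D3(BJ)/def2-SVP the calculation gives 8.4 kcal/mol for the methyl member and 5.8 kcal/mol for the 4-acetylphenyl member, a gap of 2.6 kcal/mol with the 4-acetylphenyl member as the lower.

At B3LYP-D3(BJ)/def2-TZVP the barrier is 6.9 kcal/mol for the methyl member and 3.9 kcal/mol for the 4-acetylphenyl member: the two lie 3.0 kcal/mol apart, and the 4-acetylphenyl member has the lower barrier.

Going from B3LYP-D3(BJ)/def2-SVP to B3LYP-D3(BJ)/def2-TZVP, the barrier of the methyl member moves by -1.5 kcal/mol, that of the 4-acetylphenyl member by -1.9 kcal/mol; the gap, the 4-acetylphenyl member's barrier less the methyl member's, goes from -2.6 kcal/mol to -3.0 kcal/mol: a move of 0.4 kcal/mol.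

Over 315 counted pairs, made of 253 reactions of this class, the median size of a barrier's move is 1.6 kcal/mol, that of a gap's move 0.3 kcal/mol; 0.7 kcal/mol or less is the move of eight gaps in ten; 144 of the pairs have a gap that is called at B3LYP-D3(BJ)/def2-SVP: at B3LYP-D3(BJ)/def2-TZVP the order is kept in 123 of these, turned round in none and too close to call in 21; this pair is among those counted.

If a further pair of this class is in question, the gap at B3LYP-D3(BJ)/def2-TZVP is estimated as the gap at B3LYP-D3(BJ)/def2-SVP, plus or minus 0.7 kcal/mol in eight cases of ten; a barrier by itself moves by 1.6 kcal/mol in the median, at least twice as far as a gap (0.3 kcal/mol); none of these numbers says how accurate either level is.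

The gap of this pair moves by 0.4 kcal/mol, which lies within the 0.7 kcal/mol that covers eight cases of ten; the pair's order holds: the 4-acetylphenyl member has the lower barrier at B3LYP-D3(BJ)/def2-SVP and at B3LYP-D3(BJ)/def2-TZVP.

How often such an estimate holds was counted on some computed cases of the class; for further cases it may hold less often.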